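`[CH:9]#[N+:7][S-:6].N#CC/[N:1]=[CH:2]/c1ccccc1>>N#CC[N:1]1[CH:9]=[N:7][S:6][C@H:2]1c1ccccc1`

`FC(F)[C:9]#[N+:7][S-:6].N#CC/[N:1]=[CH:2]/c1ccccc1>>N#CC[N:1]1[C:9](C(F)F)=[N:7][S:6][C@H:2]1c1ccccc1`

The two reactions shown share their class: either one, taken from left to right as drawn, is a 1,3-dipolar cycloaddition of a nitrile sulfide to an imine.

The hydrogen member and the difluoromethyl member have the same imine on the left-hand side: N1 carries a cyanomethyl group, C2 carries a phenyl ring and one hydrogen atom, and N1-C2 is a double bond. Beside it stands a nitrile sulfide, a chain of the three atoms C9, N7 and S6, with a formal positive charge on N7 and a formal negative charge on S6; C9-N7 is a triple bond. The right-hand side of each member is one neutral molecule with a five-membered ring of N1, C9, N7, S6 and C2. That ring holds two bonds that the left-hand side does not have: C9-N1 and S6-C2. No bond is gone altogether. C9-N7 is a double bond on the right-hand side, N1-C2 drops to a single bond, and the formal charges on N7 and S6 are gone. The one group that is changed stands on C9. In the hydrogen member C9 carries a hydrogen atom; in the difluoromethyl member it carries a difluoromethyl group, whose carbon bears two fluorine atoms and one hydrogen atom. C9 is itself an atom whose bonds change, and the group sits directly on it on both sides: on the left-hand side at the end of the chain, bonded to C9 next to N7, and on the right-hand side on the ring carbon between N1 and N7.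

Lower means more negative or less positive, and a lower member is named only where the two differ by more than 1.0 kcal/mol; one definition serves both members: right-hand side less left-hand side, taken between the separate, relaxed molecules of the two sides; structures are not part of the comparison: reactants and products are the gas-phase ones in both media; the reaction energies compared are electronic ones, from the single level B3LYP-D3(BJ)/def2-SVP.

The reaction energies in the gas phase are -41.2 kcal/mol (the hydrogen member) and -47.4 kcal/mol (the difluoromethyl member); the two differ by 6.2 kcal/mol, with the difluoromethyl member the lower.

For the reaction energy in a conductor-like polarizable continuum model of toluene the calculation returns -40.6 kcal/mol for the hydrogen member and -46.6 kcal/mol for the difluoromethyl member: the difluoromethyl member is lower in reaction energy by 6.0 kcal/mol.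

The difference, the difluoromethyl member's reaction energy less the hydrogen member's, is what a formal exchange would cost or give: the difluoromethyl member's reaction forwards together with the hydrogen member's backwards.

The shifts from the gas phase to the conductor-like model of toluene are +0.6 kcal/mol (the hydrogen member) and +0.8 kcal/mol (the difluoromethyl member); with its sign, the difference is -6.2 kcal/mol before and -6.0 kcal/mol after the change, 0.2 kcal/mol apart.

The count for this class covers 71 pairs built from 58 reactions: 0.9 kcal/mol is the median size of a difference's change, 1.3 kcal/mol that of a reaction energy's shift; in eight pairs out of ten the change is 1.2 kcal/mol or less; ranking is possible in the gas phase for 54 pairs: in the conductor-like model of toluene the ranking comes out the same in 52, opposite in 1, too close to call in 1; this pair was itself counted for the class.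

Looking ahead to the next pair of this class, no correction is applied: the difference in the gas phase is taken over in the conductor-like model of toluene, and eight times out of ten that misses by 1.2 kcal/mol or less; in 52 of the 54 ranked pairs the lower member stays the same; a difference changes by 0.9 kcal/mol in the median, a reaction energy on its own shifts by 1.3 kcal/mol: more, though not twice as much; the counts compare one setting with the other and give no verdict on the continuum model.

The rule, applied to this pair, misses by 0.2 kcal/mol, within the 1.2 kcal/mol allowed; and the difluoromethyl member keeps the lower reaction energy from the gas phase to the conductor-like model of toluene.

How often such an estimate holds was counted on some computed cases of the class; for further cases it may hold less often.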